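`COC(=O)[CH:8]=[N+:3]=[N-:6].Fc1ccccc1C[C:1]#[CH:4]`

Five atoms make up the ring in which the bonds change here: C8, N3 and N6 come from the diazo compound, C4 and C1 from the alkyne. The reaction as drawn is `COC(=O)[CH:8]=[N+:3]=[N-:6].Fc1ccccc1C[C:1]#[CH:4]>>COC(=O)[C@H:8]1[N:3]=[N:6][CH:4]=[C:1]1Cc1ccccc1F`. The step drawn here, read from left to right, is a 1,3-dipolar cycloaddition of a diazo compound to an alkyne.

Read from the structures, the left-hand partner holds a chain of three atoms, C8, N3 and N6, with a formal positive charge on N3 and a formal negative charge on N6. C8 carries one hydrogen and the methyl ester group. The right-hand partner is a terminal alkyne: C4 carries one hydrogen, and C1 carries a methylene group that leads to a benzene ring with fluorine on the carbon next to the point of attachment. Two bonds form, C8-C1 and N6-C4, and they join the ends of the chain to the two alkyne carbons. The drawing thus pairs C8 with the carbon that bears the methylene group, and N6 with the carbon that bears hydrogen. C8-N3 drops to a single bond. C1-C4 is drawn as a triple bond on the left and as a double bond on the right. The ring drawn on the right has five atoms and carries no formal charges, and C8 is a stereocentre in it, bearing the ester group.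

Energies and bond orders enter from here on. Unless something else is named, an energy here is an electronic energy at B3LYP-D3(BJ)/def2-SVP in the gas phase and a barrier is counted from the complex of the two partners. The bond orders are of Wiberg's kind, in the IAO basis.

Look at C8-C1 and N6-C4: the point at 3% of the stretch of the path in which the bonds change has an electronic energy at B3LYP-D3(BJ)/def2-SVP in the gas phase of 14.2 kcal/mol above the complex of the two partners, with 2.60 Å for C8-C1 (bond order 0.06), 2.51 Å for N6-C4 (0.06).

Where does the transition state lie? The transition state comes at 34% of the stretch of the path in which the bonds change.

How high does it stand? The calculation gives a 23.9 kcal/mol barrier at B3LYP-D3(BJ)/def2-SVP in the gas phase, in electronic energy, above the complex of the two partners. Beside it stands a 26.0 kcal/mol barrier at ωB97M-V/def2-TZVP//B3LYP-D3(BJ)/def2-SVP in the gas phase, in electronic energy, above the complex of the two partners.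

Is this transition state early or late? Early or late is judged here by the bond orders: on average the two forming bonds have come 29% of their way at the transition state (early under 40%, late over 60%), which makes it early; the place on the way, in per cent of the stretch, is a second measure. Along the path the bonds change in one stage. The optimised transition state is s-trans: the non-reacting carbonyl group on C8 has its oxygen on the side of its bond to C8 away from the double bond C8-N3.

What do C8-C1 and N6-C4 look like beyond the transition state? The point at 74% of the stretch of the path in which the bonds change has an electronic energy at B3LYP-D3(BJ)/def2-SVP in the gas phase of 4.6 kcal/mol below the complex of the two partners, with 1.76 Å for C8-C1 (bond order 0.83), 1.83 Å for N6-C4 (0.80). The point at 74% of that stretch is not the path's end: its energy stands 33.4 kcal/mol above the minimum at the product end of the path. The step has a reaction energy of -38.0 kcal/mol at B3LYP-D3(BJ)/def2-SVP in the gas phase, in electronic energy, between the minima at the two ends of the path.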